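Look at the reaction as drawn, `C[C:5]#[N+:3][N-:1][C:8](C(F)(F)F)=[CH2:6]>>C[C:5]1=[N:3][N:1]=[C:8](C(F)(F)F)[CH2:6]1`, and start with what sits on the reacting atoms. What does C5 carry? A methyl group, and apart from that group its one neighbour is N3. What does C8 carry? A trifluoromethyl group, beside N1 and C6. C6 is a methylene end with two hydrogens on it, and you find those same two hydrogens on it in the product. N1 and N3 carry no group at all: each is bonded to its neighbours in the chain and to nothing else. You also see formal charges, a plus on N3 and a minus on N1. So the reactant is an open chain running C5, N3, N1, C8, C6, with a methyl group on one end atom and a trifluoromethyl group one atom in from the other end.

The step drawn here, read from left to right, is a 1,5-electrocyclisation of an N-vinyl nitrile imine.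

What stands on the right of the arrow? A five-membered ring, drawn with no formal charges. Which atoms make it up? The five atoms of the chain, in the same sequence, with the two ends now joined. Which bond is new? C5-C6 forms, and this is the one bond that closes the ring. Does anything come off? Nothing leaves and no hydrogen moves, so the product is an isomer of the reactant, and no bond breaks outright.

Now go round the ring and compare it with the chain, bond by bond. C5-N3 is a triple bond in the reactant and a double bond in the product. N1-C8 rises to a double bond. C8-C6 drops to a single bond. N1-N3 is drawn as a single bond on both sides of the arrow.

Where do the groups end up? The methyl group stays on C5, now a ring carbon with a double bond to N3 and a single bond to C6. The trifluoromethyl group stays on C8, now a ring carbon with a double bond to N1 and a single bond to C6. C6 stands between these two carbons as the ring's methylene group.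

At B3LYP-D3(BJ)/def2-SVP in the gas phase: electronic energies, counted from the minimum at the reactant end of the path; a bond's progress is the share made of its change in Wiberg bond order between the path's two ends. 20.1 kcal/mol up to the saddle point, -36.0 kcal/mol from end to end of the path. The saddle point has C5-C6 at 2.38 Å (bond order 0.35). 28%: so far the forming bond has come at the saddle point; over 104 steps of the class, computed alike, the median is 26%, and the middle eight tenths run from 25% to 28%: this step lies at the upper edge of that span, within a point of its end. Of these steps the half with a reaction energy of -39.9 kcal/mol or under has its saddle points at a median of 26%, the other half at 27%: within a point of each other: in this class the two halves do not part; this step is of the less downhill half. Three classes computed alike, in the order of their median reaction energies, each with that median and with the median of how far the bonds have come at its saddle points: this step's class, 104 steps: -39.9 kcal/mol, 26%; a Wolff rearrangement, 103 steps: -23.2 kcal/mol, 40%; a loss of carbon dioxide from a 1,3,4-oxadiazol-2(3H)-one to a nitrile imine, 89 steps: +38.3 kcal/mol, 70%. On a next step of this step's class allow for 2 points to either side of the class's median: eight of ten or more of its steps lie within that. B3LYP-D3(BJ)/def2-SVP puts this step's reaction energy too high: on the same geometries ωB97M-V/def2-TZVP gives -46.6 kcal/mol. At ωB97M-V/def2-TZVP the median reaction energy for this step's class would be about -51 kcal/mol in place of -39.9 kcal/mol. At ωB97M-V/def2-TZVP the median reaction energy for the Wolff rearrangement would be about -33 kcal/mol in place of -23.2 kcal/mol.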